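In `COc1ccccc1[C:2]#[N+:1][N-:3][C:9](C)=[CH2:8]>>COc1ccccc1[C:2]1=[N:1][N:3]=[C:9](C)[CH2:8]1`, C2 carries an aryl ring with a methoxy group on the ring carbon adjacent to the point of attachment, and C2 is triply bonded to N1. N1 bears a formal positive charge and is singly bonded to N3, which bears a formal negative charge. N3 is joined to C9, and C9 carries a methyl group and a double bond to the unsubstituted methylene end C8. The reactant is a nitrile imine: C2 is its nitrile carbon, N3 is its end nitrogen, and the alkene unit of C9 and C8 sits on that end nitrogen. In the one step drawn, the methylene carbon C8 bonds to the nitrile carbon: the new bond C2-C8 forms and closes a five-membered ring of C2, N1, N3, C9 and C8. In the same step, C2-N1 drops from a triple to a double bond, N3-C9 rises to a double bond and C9-C8 drops to a single bond. The product bears no formal charges, and C8 is now a ring methylene bonded to both C2 and C9.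

32 reactions that we have computed ourselves make up a card (the numbers of one class's reactions, counted together) of this reaction's class: each is, as drawn, a 1,5-electrocyclisation of an N-vinyl nitrile imine; all of them start from a nitrile imine with a prop-1-en-2-yl group on the end nitrogen and a carbon group on the nitrile carbon or an N-vinyl nitrile imine with a group on the nitrile carbon and none on the vinyl group. The setting: electronic energy, ωB97M-V/def2-TZVP//B3LYP-D3(BJ)/def2-SVP, the gas phase; a barrier is measured from the minimum at the reactant end of the path. Half of the card's barriers lie under 13.7 kcal/mol, half over it; the middle eight tenths reach from 13.0 kcal/mol to 14.7 kcal/mol. The card checks itself: one member is left out and estimated by the median of the rest, and so each in turn; the mean miss is 0.6 kcal/mol, and for 97% of the members the estimate comes within two kcal/mol. The card's estimate for this reaction, made without it, comes to 13.7 kcal/mol. Computed for this reaction itself, the barrier is 15.7 kcal/mol. Against the card's middle eight tenths this barrier lies over the span's upper end. By 2.0 kcal/mol the estimate is too low: a miss larger than the card's mean error, 0.6 kcal/mol. At the saddle point, for C2-C8 the card's middle eight tenths run from 2.40 Å to 2.42 Å, the card's estimate is 2.41 Å, the calculated length 2.40 Å.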